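In this step, `C/[CH:9]=[C:4](\C)[C:2]1=N[CH:1]1C>>C[CH:9]1[C:4](C)=[C:2]=N[CH:1]1C`, three methyl groups sit at the reacting atoms, one each on C1, C4 and C9. The steps of its class are taken from two public data sets and computed anew: those in which the same pattern of bonds between the same elements forms, breaks and changes in order. The molecule on the left, `C/[CH:9]=[C:4](\C)[C:2]1=N[CH:1]1C`, is an azirine: a ring of three atoms, C1, C2 and a nitrogen, with a double bond from C2 to that nitrogen and a single bond from the nitrogen to C1. C1 is the saturated ring carbon and bears a hydrogen beside its methyl group. C2 bears no hydrogen, and its one bond out of the ring runs to C4. C4 also bears no hydrogen; it is the inner carbon of the double bond C4-C9. C9, at the outer end of that double bond, bears a hydrogen beside its methyl group. The reacting atoms thus lie in a chain of four carbons: C1, C2, C4, C9.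

In the step, C1-C2 breaks and the small ring opens. C1-C9 forms, C2-C4 rises to a double bond and C4-C9 drops to a single bond. At the saddle point, C1, C2, C4 and C9 form a ring of four atoms. The product, `C[C:4]1=[C:2]=N[CH:1](C)[CH:9]1C`, has a ring of five atoms, closed by the new bond C1-C9 and holding the nitrogen. C2 now bears two double bonds and no other substituent, one to C4 and one to the nitrogen, while C9 is a saturated carbon bearing its hydrogen and methyl group. Geometries from B3LYP-D3(BJ)/def2-SVP; on them electronic energies in the gas phase, barriers from the minimum at the reactant end of the path. +1.4 kcal/mol: by so much this step's barrier moves from M06-2X/def2-TZVP, 65.1 kcal/mol, to ωB97M-V/def2-TZVP, 66.5 kcal/mol. Of its class 808 steps are computed alike: for them that move has a median of +0.4 kcal/mol, and eight of ten lie between -1.1 kcal/mol and +2.2 kcal/mol: this step lies inside that span. The class's median move, +0.4 kcal/mol, is small: what counts on a next step of this class computed alike is the allowance: the barrier at M06-2X/def2-TZVP with the median added came within 1.8 kcal/mol of the barrier at ωB97M-V/def2-TZVP in eight of ten or more of these steps. On this step itself 65.1 kcal/mol with the median added gives 65.5 kcal/mol, 1.0 kcal/mol from the 66.5 kcal/mol at ωB97M-V/def2-TZVP: within that allowance; taken as it is, the barrier at M06-2X/def2-TZVP misses that at ωB97M-V/def2-TZVP by 1.4 kcal/mol; this step is one of the 808 steps counted.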